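`CC/[CH:3]=[N+:1](/C)[O-:7].COC(=O)[CH:2]=[CH2:9]>>CC[C@@H:3]1[N:1](C)[O:7][C@H:2](C(=O)OC)[CH2:9]1`

`CC/[CH:3]=[N+:1](/C)[O-:7].CC(=O)O[CH:2]=[CH2:9]>>CC[C@H:3]1[N:1](C)[O:7][C@@H:2](OC(C)=O)[CH2:9]1`

The two reactions drawn here belong to one class: read from left to right, each is a 1,3-dipolar cycloaddition of a nitrone to an alkene.

The nitrone is the same in both: a three-atom unit C3, N1, O7, with an ethyl group on C3 and a methyl group on N1, positive charge drawn on N1 and negative charge on O7. The alkene keeps the same frame too: C9 is a bare methylene end, and C2 is the carbon that carries a substituent. The bond changes are also shared. C3-C9 forms and O7-C2 forms, which closes a ring of five atoms: C3, N1, O7, C2 and C9. C3-N1 drops to a single bond, and C9-C2 drops to a single bond. The one thing changed is the group on C2. In the methoxycarbonyl member the alkene is methyl acrylate, and C2 holds the ester through its carbonyl carbon. In the acetoxy member the alkene is vinyl acetate, and C2 holds the group through an oxygen. Either way, the group sits directly on an atom that takes on a new bond. Each product is a saturated five-membered ring with N1 bonded to O7, ethyl on C3 and methyl on N1. In the acetoxy member's product, C2 carries two oxygens: O7 in the ring and the acetate oxygen.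

No structure is optimised anew for either level: the geometries are those of B3LYP-D3(BJ)/def2-SVP; a barrier means, for both members, the height above the separated molecules; all barriers here are electronic energies in the gas phase; which barrier is the lower is said only for gaps over 1.0 kcal/mol. The methoxycarbonyl member comes to a barrier of 3.2 kcal/mol at B3LYP-D3(BJ)/def2-SVP, the acetoxy member to one of 6.6 kcal/mol, a gap of 3.4 kcal/mol with the methoxycarbonyl member as the lower. At ωB97M-V/def2-TZVP the barrier is 9.7 kcal/mol for the methoxycarbonyl member and 12.0 kcal/mol for the acetoxy member: the methoxycarbonyl member has the lower barrier, by 2.3 kcal/mol. From B3LYP-D3(BJ)/def2-SVP to ωB97M-V/def2-TZVP the methoxycarbonyl member's barrier moves by +6.5 kcal/mol and the acetoxy member's by +5.4 kcal/mol: the gap (the acetoxy member's barrier less the methoxycarbonyl member's) goes from +3.4 kcal/mol to +2.3 kcal/mol and so moves by 1.1 kcal/mol. Taking the counted pairs of the class together, 428 pairs of 543 reactions, a barrier's move has a median size of 5.4 kcal/mol, a gap's move one of 0.6 kcal/mol, and eight of ten gaps move by no more than 1.1 kcal/mol; of the 318 pairs whose gap is called at B3LYP-D3(BJ)/def2-SVP, the order at ωB97M-V/def2-TZVP is the same in 277, the reverse in 1 and too close to call in 40; the class's count takes in this pair too. Where a further pair of the class comes in, what the gap is at B3LYP-D3(BJ)/def2-SVP serves as the estimate at ωB97M-V/def2-TZVP, and eight of ten stay within 1.1 kcal/mol of that; the barriers themselves move at least twice as far: 5.4 kcal/mol in the median against 0.6 kcal/mol; these numbers leave aside how near either level comes to the truth. The gap of this pair moves by 1.1 kcal/mol, which lies within the 1.1 kcal/mol that covers eight cases of ten; the pair's order holds: the methoxycarbonyl member has the lower barrier at B3LYP-D3(BJ)/def2-SVP and at ωB97M-V/def2-TZVP.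

How often such an estimate holds was counted on some computed cases of the class; for further cases it may hold less often.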